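In `N#CC[C@H:4]1[CH:5]=[N:6][CH2:8]1` the ring carbon C4 carries a cyanomethyl group and one hydrogen, its neighbour C5 carries one hydrogen and a double bond to N6, and the methylene carbon C8 links N6 back to C4. The ring has four atoms, three of them carbon and one nitrogen, and no atom in the drawing bears a formal charge. The cyano group stands one methylene away from C4. The reaction as drawn is `N#CC[C@H:4]1[CH:5]=[N:6][CH2:8]1>>N#CC/[CH:4]=[CH:5]/[N:6]=[CH2:8]`. No atom leaves and none arrives, so the product is an isomer of the reactant, and the ring has become an open chain. The ring bond opposite the double bond, C4-C8, is the one that breaks. No new bond forms. C4 then holds its hydrogen, the methylene of the side chain and C5, three neighbours in all, and C4-C5 rises to a double bond. C8 holds two hydrogens and N6, and N6-C8 rises to a double bond. C5-N6 drops to a single bond, and N6 has two neighbours and no formal charge as drawn. Read along the chain, the product has the cyanomethyl group at the C4 end and an unsubstituted methylene at the C8 end. The double bond C4-C5 is drawn trans, with the cyanomethyl group and N6 on opposite sides. C4 is a stereocentre in the reactant, and the same carbon is a doubly bonded one with no stereocentre in the product. All of this happens in the same step, with one saddle point between the ring and the chain. How high is that saddle point?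

No structure was relaxed in a solvent: each number there rests on single points at the gas-phase geometries and is set against the gas phase; energies are electronic, at B3LYP-D3(BJ)/def2-SVP, the barrier counted from the minimum at the reactant end of the path; 0.5 kcal/mol or less counts as about the same. The calculation gives a barrier of 33.3 kcal/mol in the gas phase for the opening of the ring. Acetonitrile raises the barrier by 0.1 kcal/mol in the conductor-like model and raises it by 1.1 kcal/mol in SMD: the first counts as about the same as in the gas phase. Toluene raises the barrier by 0.1 kcal/mol in the conductor-like model and raises it by 0.8 kcal/mol in SMD: the first counts as about the same as in the gas phase. Acetonitrile and toluene leave the barrier about where the other does, 0.0 kcal/mol apart, both in the conductor-like model. Charges are IAO charges. The labelled atoms are the ring atoms C4, C5, N6 and C8 as drawn: C4-C8 breaks, C4-C5 and N6-C8 rise to double bonds, and C5-N6 drops to a single bond. The labelled atoms bear about as much charge, whatever its sign, at the transition state as at the reactant end of the path. Take 100 steps computed alike whose labelled atoms bear about as much charge, signs aside, at the transition state: acetonitrile in the conductor-like model lowers the barrier in 51 of them, leaves it about the same in 33 and raises it in 16; this step is among the 33 with about the same barrier; in SMD acetonitrile raises this step's barrier.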